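What does exchanging the acetyl group for a 2-fluorophenyl group do to the barrier for loss of carbon dioxide from `CC(=O)c1cccc(-[c:2]2[n:5][s:3][c:1](=O)[o:8]2)c1`? Both reactants hold a five-membered ring of C2, N5, S3, C1 and O8, and C1 carries a carbonyl oxygen. C2 carries a phenyl ring in both. That phenyl ring bears the varied group meta to the carbon bonded to C2: an acetyl group in `CC(=O)c1cccc(-c2nsc(=O)o2)c1` and a 2-fluorophenyl group in `O=c1oc(-c2cccc(-c3ccccc3F)c2)ns1`. The change thus sits further off, neither on an atom that loses a bond nor on a neighbour of one. The step `CC(=O)c1cccc(-[c:2]2[n:5][s:3][c:1](=O)[o:8]2)c1>>CC(=O)c1cccc([C:2]#[N+:5][S-:3])c1.O=[C:1]=[O:8]` breaks C2-O8 and S3-C1; C1 and O8 leave as carbon dioxide, while C2, N5 and S3 stay on the aryl ring.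

The forecaster reasoned that a meta group could reach C2 only through weak inductive and field effects. It thought that positive character would build on C2 in the transition state. A group that withdraws electrons from the ring should raise the barrier a little, since it would make that character harder to support. The forecaster judged the acetyl group a weak inductive pull from the meta position; it judged the 2-fluorophenyl group close to neutral. The forecaster expected the acetyl member to have the slightly higher barrier, but it expected a gap within what it would call the same.

Now the barriers. The level is ωB97M-V/def2-TZVP//B3LYP-D3(BJ)/def2-SVP in the gas phase and the energies are given in electronic energy, unless something else is named; a barrier is counted from the reactant at its lowest located minimum. The blind forecast that the two barriers would come out about the same does not hold: the barrier in electronic energy above the reactant at its lowest located minimum at ωB97M-V/def2-TZVP//B3LYP-D3(BJ)/def2-SVP in the gas phase for the acetyl member, 42.3 kcal/mol, is higher than that for the 2-fluorophenyl member, 41.1 kcal/mol. In the calculation, the barrier in electronic energy above the reactant at its lowest located minimum at ωB97M-V/def2-TZVP//B3LYP-D3(BJ)/def2-SVP in the gas phase of the 2-fluorophenyl member lies 1.2 kcal/mol below that of the acetyl member. The blind forecast of 0.4 kcal/mol for the gap between the two barriers in electronic energy above the reactant at its lowest located minimum at ωB97M-V/def2-TZVP//B3LYP-D3(BJ)/def2-SVP in the gas phase came out 0.8 kcal/mol too small.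

Next come the transition states of the two members. By bond order is meant the Wiberg bond order in the IAO basis, at B3LYP-D3(BJ)/def2-SVP. The varied group stands on the ring attached to C2. The bonds to ask about are C2-O8 and then S3-C1. At the transition state of the acetyl member, C2-O8 is further along than S3-C1. Likewise, at the transition state of the 2-fluorophenyl member, C2-O8 is further along than S3-C1. The two members are about the same in the C2-O8 distance, the S3-C1 distance, the mean share of their change in bond order that the two breaking bonds have made and the synchronicity, all at the transition state. The transition state is late in both members.

The step ends at the separate products, and the reaction energy in electronic energy between the separate, relaxed molecules of the two sides at ωB97M-V/def2-TZVP//B3LYP-D3(BJ)/def2-SVP in the gas phase for the acetyl member, 22.5 kcal/mol, and that for the 2-fluorophenyl member, 22.0 kcal/mol, are about the same. Back to the barrier once more: the barrier in electronic energy above the reactant at its lowest located minimum at B3LYP-D3(BJ)/def2-SVP in the gas phase for the 2-fluorophenyl member, 33.6 kcal/mol, is lower than that for the acetyl member, 34.7 kcal/mol.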